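What does "the barrier" of this step mean, when several different numbers can be quoted for it?

Begin with the drawing: `CN(C)C(=O)[N-:5]/[N+:6](C)=[N:4]/C.[CH:9]#[CH:2]>>CN(C)C(=O)[N:5]1[N:6](C)[N:4](C)[CH:9]=[CH:2]1`. N5 carries a dimethylcarbamoyl group and a formal negative charge. Its neighbour N6 carries a methyl group and a formal positive charge, and N4 carries a methyl group too. C9 and C2 bear only hydrogen. N4-C9 and N5-C2 form, which closes a ring of five atoms. N4-N6 drops to a single bond, and C9-C2 is drawn double in the product.

The step drawn here, read from left to right, is a 1,3-dipolar cycloaddition of an azimine to an alkyne.

Now reason forward from the structures, as a forecaster did. The forecaster expected the carbonyl to temper the nucleophilicity of N5. It reasoned that the methyl groups should keep the nitrogen framework rich in electrons. The forecaster thought that the dipole should donate electrons across a small orbital gap to acetylene. It argued that an unactivated alkyne and a dipole forced to bend would keep the barrier from vanishing.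

For the energy of the whole step, the forecaster reasoned that two nitrogen-carbon sigma bonds would replace an alkyne pi bond and the weak nitrogen-nitrogen pi bonding of the dipole. It judged this trade to be favourable. The forecaster assumed that the product ring would gain no special stabilisation from its electron count. It expected the carbamoyl conjugation to be partly lost, and it concluded that these two items would trim the energy released.

Before any number, one convention: barriers are counted from the separated molecules; unless something else is named they are given in electronic energy, in the gas phase, at ωB97M-V/def2-TZVP//B3LYP-D3(BJ)/def2-SVP. On that footing the calculation arrives at a 15.1 kcal/mol barrier in electronic energy above the separated molecules at ωB97M-V/def2-TZVP//B3LYP-D3(BJ)/def2-SVP in the gas phase. The blind forecast of 14.0 kcal/mol for the barrier in electronic energy above the separated molecules at ωB97M-V/def2-TZVP//B3LYP-D3(BJ)/def2-SVP in the gas phase was 1.1 kcal/mol too low, which counts as a hit.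

Next, the starting point of the count. The same saddle point also carries a 19.3 kcal/mol barrier in electronic energy above the complex of the two partners at ωB97M-V/def2-TZVP//B3LYP-D3(BJ)/def2-SVP in the gas phase. Counted from the complex of the two partners the barrier in electronic energy at B3LYP-D3(BJ)/def2-SVP in the gas phase is 5.1 kcal/mol higher than counted from the separated molecules. Keep basis-set superposition in mind: with a double-zeta basis, partners that sit close use each other's basis functions, so the complex and the saddle point both come out a few kcal/mol too low relative to the separated molecules.

Now hold the structures still and change only the method. Keeping the structures of the saddle point and of the minima on both sides as B3LYP-D3(BJ)/def2-SVP gave them, the barrier in electronic energy above the separated molecules in the gas phase is 9.7 kcal/mol at B3LYP-D3(BJ)/def2-SVP, 15.6 kcal/mol at B3LYP/6-31G(d), 14.0 kcal/mol at B3LYP-D3(BJ)/def2-TZVP, 15.0 kcal/mol at ωB97X-D/6-311+G(d,p) and 15.1 kcal/mol at ωB97M-V/def2-TZVP. Each entry can also be read as a shift away from the level that made the geometries. In electronic energy in the gas phase, the change from B3LYP-D3(BJ)/def2-SVP to B3LYP/6-31G(d)//B3LYP-D3(BJ)/def2-SVP raises the barrier, counted from the separated molecules, by 6.0 kcal/mol. Likewise, in electronic energy in the gas phase, the change from B3LYP-D3(BJ)/def2-SVP to B3LYP-D3(BJ)/def2-TZVP//B3LYP-D3(BJ)/def2-SVP raises the barrier, counted from the separated molecules, by 4.4 kcal/mol. In the same way, in electronic energy in the gas phase, the change from B3LYP-D3(BJ)/def2-SVP to ωB97X-D/6-311+G(d,p)//B3LYP-D3(BJ)/def2-SVP raises the barrier, counted from the separated molecules, by 5.4 kcal/mol.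

Last comes where the step leads. The path closes with a -46.5 kcal/mol reaction energy in electronic energy between the minima at the two ends of the path at ωB97M-V/def2-TZVP//B3LYP-D3(BJ)/def2-SVP in the gas phase. The geometry's own method gives a -46.1 kcal/mol reaction energy in electronic energy between the minima at the two ends of the path at B3LYP-D3(BJ)/def2-SVP in the gas phase. The two sides, taken apart, show a -59.1 kcal/mol reaction energy in electronic energy between the separate, relaxed molecules of the two sides at ωB97M-V/def2-TZVP//B3LYP-D3(BJ)/def2-SVP in the gas phase. The blind forecast of -45.0 kcal/mol for the reaction energy in electronic energy between the separate, relaxed molecules of the two sides at ωB97M-V/def2-TZVP//B3LYP-D3(BJ)/def2-SVP in the gas phase was 14.1 kcal/mol too high.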